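The one bond to be made in `C[N+:3](=[CH2:1])[C-:7](C(=O)C(F)(F)F)[C:9](C(F)(F)F)=[O:4]>>C[N:3]1[CH2:1][O:4][C:9](C(F)(F)F)=[C:7]1C(=O)C(F)(F)F` is C1-O4; the drawing breaks no bond outright, and the other changes lie between atoms that stay joined. As drawn, from left to right, this step is a ring closure of an acyl azomethine ylide to a 4-oxazoline. The reactant `[CH2:1]=[N+:3](C)[C-:7](C(=O)C(F)(F)F)[C:9](=[O:4])C(F)(F)F` carries its reacting atoms in an open chain that runs from C1 through N3 and C7 and C9 to O4. C1 is a methylene end, joined by a double bond to N3. N3 bears a methyl group and a formal positive charge. C7, bonded to N3 by a single bond, bears the formal negative charge and a trifluoroacetyl group, and its remaining bond goes to C9. C9 is the carbonyl carbon of a second trifluoroacetyl group: it bears a trifluoromethyl group and is joined by a double bond to O4. The two ends of the chain, C1 and O4, are the atoms that meet. In the same step N3-C1 drops to a single bond, C9-O4 drops to a single bond, and C7-C9 rises to a double bond. The product `C[N:3]1[CH2:1][O:4][C:9](C(F)(F)F)=[C:7]1C(=O)C(F)(F)F` holds a new five-membered ring, in which the methylene C1 links N3 and O4 and the double bond C7-C9 lies opposite it. Both formal charges are gone; C7 bears N3 and the trifluoroacetyl group, and C9 bears O4 and the trifluoromethyl group. On geometries from B3LYP-D3(BJ)/def2-SVP throughout: electronic energies in the gas phase, with barriers from the reactant at its lowest located minimum. This step's barrier reads 4.3 kcal/mol at M06-2X/def2-TZVP and 2.0 kcal/mol at ωB97M-V/def2-TZVP, a move by -2.3 kcal/mol. In its class 55 steps are computed alike, median move -2.7 kcal/mol; eight of ten moves range from -2.9 kcal/mol to -2.1 kcal/mol: this step lies inside that span. For a next step computed alike expect the barrier at ωB97M-V/def2-TZVP within 0.6 kcal/mol of its barrier at M06-2X/def2-TZVP plus the class's median: no fewer than eight of ten counted steps lay within the allowance. If nothing is added, this step's barrier at M06-2X/def2-TZVP is 2.3 kcal/mol off the one at ωB97M-V/def2-TZVP; the sum comes to 1.6 kcal/mol with the median, 0.4 kcal/mol away: within the allowance. This step is itself among the 55 steps counted.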